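Let us put the step on the board: `C1CN([CH2:2]CS1(=O)=O)C(=O)c1cc(sc1NC(=O)Nc1ccc(cc1)Oc1ccccc1OC)C(C)(C)C.O=C1[N:8](C(c2ccccc21)=O)[O:4]>>C1[CH:2]N(C(=O)c2cc(sc2NC(Nc2ccc(cc2)Oc2ccccc2OC)=O)C(C)(C)C)CCS1(=O)=O.c1cc2c(C(=O)[N:8](C2=O)[OH:4])cc1`. The forecaster thought of the ring carbon C2 beside the amide nitrogen, and it reasoned that a radical there would gain some stabilisation from the nitrogen lone pair. As drawn, the step is a hydrogen atom transfer to the phthalimide N-oxyl radical. The forecaster saw the structures, the bonds that change, the method and what was asked, and no number.

Let us stay with its reasoning for a while. The forecaster judged the help from nitrogen to be modest because that lone pair is partly tied up in the amide group. The forecaster reasoned that the sulfonyl group one carbon further along would work against positive character at C2 in the transition state. To the forecaster the oxyl was a strongly electrophilic abstractor that would favour electron-rich hydrogen donors. The polar match should thus be only moderate. The forecaster expected the new oxygen-hydrogen bond to be fairly weak and somewhat weaker than the carbon-hydrogen bond that breaks. The step should then be slightly uphill. The forecaster reasoned from these points to a single figure for the barrier.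

The same points should shape the transition state. A slightly uphill step should give a somewhat late transition state, with the hydrogen a little past the midpoint between C2 and O4. The forecaster expected C2-H2 to be clearly stretched there. The forecaster reasoned that a bond from oxygen to hydrogen would be intrinsically shorter than one from carbon to hydrogen, and it expected H2-O4 to come out the shorter of the two at the saddle point.

Now we turn to the calculation, and energies are gas-phase electronic energy, measured from the complex of both partners. The source of both energies and geometries is a neural network potential, OrbMol v2. The potential approximates ωB97M-V/def2-TZVPD. A small network taught on similar steps at the potential's target DFT level corrected the electronic energies.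

We begin with the energy. The transfer of H2 from C2 to O4 comes with a barrier of 26.9 kcal/mol. The blind guess of 15.0 kcal/mol for the barrier lies 11.9 kcal/mol under the calculated value. The barrier counts from one arrangement and conformer of the partners, and a lower one may exist.

Next we look at the geometry, and we take the oxyl's own nitrogen-oxygen link at the board, with N8-O4 of length 1.25 Å at the path's reactant end, N8-O4 measuring 1.33 Å at the transition state and N8-O4 measuring 1.36 Å in the path's last minimum. Then comes the bond that breaks, where we read C2-H2 measuring 1.08 Å in the path's first minimum and C2-H2 measuring 1.32 Å at the saddle point. The forecast of 1.32 Å for C2-H2 is exactly the calculated value.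

That leaves the bond that forms, and we write down H2-O4 measuring 0.97 Å at the path's end beside H2-O4 of length 1.23 Å in the transition structure. The guess of 1.20 Å for H2-O4 is 0.03 Å shorter than the calculated value. Zero-point energy is missing from the electronic energies, and a hydrogen moves in this step.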